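I start with what the forecaster could see. It had the two structures, the bonds that change, the level and the medium. It had no number of the calculation: no length, no energy, no charge. So I sit down in that seat and read the drawing.

The step as drawn is `CC(=O)[C:3]#[N+:9][S-:8].COC(=O)[C:6]#[C:5]C(F)(F)F>>COC(=O)[c:6]1[c:3](C(C)=O)[n:9][s:8][c:5]1C(F)(F)F`. As drawn, from left to right, this step is a 1,3-dipolar cycloaddition of a nitrile sulfide to an alkyne. Partner A is `CC(=O)[C:3]#[N+:9][S-:8]`, which bears C3, S8 and N9, and partner B is `COC(=O)[C:6]#[C:5]C(F)(F)F`, which bears C5 and C6.

I read the labels one at a time. C3 carries the acetyl group and is joined to N9 by a triple bond. N9 is joined to S8, and S8 ends the chain. C6 carries the ester group. C5 carries the trifluoromethyl group. C6-C5 is drawn as a triple bond. Two bonds form: C3-C6 and S8-C5. The product has one five-membered ring. Its atoms run C3, N9, S8, C5, C6, and both drawn triple bonds end up inside it.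

What follows from the structures alone? Take the lengths. The forecaster reasoned that carbon-carbon bonds form at shorter distances and are stiffer. It concluded that C3-C6 should be the shorter forming bond at the transition state. It reasoned that sulfur should be a larger, softer atom with a longer final bond. S8-C5 was thought to sit at the longer distance. It guessed a value for each.

Take the barrier. The forecaster thought both partners electron-poor. It concluded that the frontier-orbital match would be less than ideal. It reasoned that the dipole should be reactive and that the alkyne should be strongly activated. From that balance the forecaster inferred a height for the barrier.

Take the shape of the transition state. The forecaster expected a strongly exothermic step from the gain of the ring. It reasoned that this should pull the transition state toward the reactant side. It pictured long forming distances at that point. The forecaster concluded that the transition state would be early.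

Now I go to the calculation. Energies need a convention. The level is ωB97M-V/def2-TZVP//B3LYP-D3(BJ)/def2-SVP in the gas phase and the energies are given in electronic energy with zero-point energy, unless something else is named; a barrier is counted from the complex of the two partners.

How high is the climb? The calculation gives a barrier of 9.8 kcal/mol in electronic energy with zero-point energy above the complex of the two partners at ωB97M-V/def2-TZVP//B3LYP-D3(BJ)/def2-SVP in the gas phase. The blind forecast of 14.0 kcal/mol for the barrier in electronic energy with zero-point energy above the complex of the two partners at ωB97M-V/def2-TZVP//B3LYP-D3(BJ)/def2-SVP in the gas phase came out 4.2 kcal/mol too high.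

I check the saddle point itself. It has a single imaginary frequency of 260i cm-1. The path runs in one stage.

What lies past it? I find a reaction energy of -87.2 kcal/mol in electronic energy with zero-point energy between the minima at the two ends of the path at ωB97M-V/def2-TZVP//B3LYP-D3(BJ)/def2-SVP in the gas phase.

What does each partner pay to reach the saddle point? The electronic distortion energy of partner B at B3LYP-D3(BJ)/def2-SVP in the gas phase, 7.9 kcal/mol, is smaller than that of partner A, 9.5 kcal/mol. What comes back from their contact? The two distorted partners meet with an electronic interaction energy of -18.3 kcal/mol between the two distorted partners at the transition state at B3LYP-D3(BJ)/def2-SVP in the gas phase.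

The orbitals are next. Two pairings are possible, so I write down all four levels. Partner A offers the HOMO of partner A at -6.5 eV at B3LYP-D3(BJ)/def2-SVP and the LUMO of partner A at -2.7 eV at B3LYP-D3(BJ)/def2-SVP. Partner B offers the HOMO of partner B at -8.4 eV at B3LYP-D3(BJ)/def2-SVP and the LUMO of partner B at -2.1 eV at B3LYP-D3(BJ)/def2-SVP. The gap from the HOMO of partner A to the LUMO of partner B at B3LYP-D3(BJ)/def2-SVP, 4.5 eV, is smaller than the gap from the HOMO of partner B to the LUMO of partner A at B3LYP-D3(BJ)/def2-SVP, 5.7 eV.

Now I count electrons. The charges are IAO charges and the bond orders are of Wiberg's kind, in the IAO basis, at B3LYP-D3(BJ)/def2-SVP. Partner A has given up 0.13 e of charge at the transition state, and partner B has taken up 0.13 e of charge at the transition state. On the sulfur end I read a charge of 0.00 e on S8 at the reactant end of the path, then a charge of 0.15 e on S8 at the transition state.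

I turn to the geometry of the saddle point. I take the carbon-carbon contact now. The optimised structure has C3-C6 measuring 2.42 Å. The forecast of 2.25 Å for C3-C6 came out 0.17 Å too short.

The sulfur-carbon contact is my next stop. There I find S8-C5 measuring 2.68 Å. The forecast of 2.45 Å for S8-C5 came out 0.23 Å too short.

For scale, the product has C3-C6 measuring 1.44 Å at the product end of the path and S8-C5 measuring 1.73 Å.

One question remains: how far have the bonds come? I read C3-C6 with a bond order of 0.18 at the transition state and S8-C5 with a bond order of 0.21. The two drawn triple bonds stand at C3-N9 with a bond order of 2.17 and C6-C5 with a bond order of 2.54. C3-C6 has covered 15% of the way to its product bond order, and S8-C5 has covered 18% of the way to its product bond order. The two forming bonds have made 16% of their change in bond order on average. S8-C5 and C3-C6 are about equally far along at the transition state.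

On the position of the saddle point along the path, the blind forecast that the transition state would be early holds: the transition state is early.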